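`O=c1n(CC(C)C)c[n:4]c2c1c(c(C)o2)C(=O)NCc1ccccc1.C[CH2:9][Br:7]`

The bonds to watch are N4-C9 and C9-Br7 in `O=c1n(CC(C)C)c[n:4]c2c1c(c(C)o2)C(=O)NCc1ccccc1.C[CH2:9][Br:7]>>CC(C)Cn1c(=O)c2c(c(C)oc2[n+:4]([CH2:9]C)c1)C(=O)NCc1ccccc1.[Br-:7]`. N4-C9 forms and C9-Br7 breaks. The drawing shows a substitution of halide by the ring nitrogen of a pyridine-type heteroarene. The substrate is a five-membered ring fused to a six-membered ring. N4 is the ring nitrogen with nothing attached beyond the ring; the other ring nitrogen carries an isobutyl group. In the bromoethane, C9 is the methylene carbon, bonded to Br7. In the product N4 bears the ethyl group and a formal positive charge, and Br7 stands apart as bromide.

So how high is the saddle point? And one saddle point can be quoted as several numbers, so which number, in which kind of energy, counted from where? Before any figure, the terms have to be clear: counting starts at the separated molecules, with gas-phase electronic energy, where nothing else is named. The source of both geometries and energies is OrbMol v2, a neural network potential. On those terms the step carries a 36.0 kcal/mol barrier, in electronic energy, above the isolated molecules. The barrier rests on a single initial conformer.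

Next on my list is free energy, with the soft vibrations handled after Grimme. That treatment counts each vibration as lying between a plain oscillator and a free rotor, and the softer the vibration, the closer to the rotor. The barrier from the separate molecules grows by 12.6 kcal/mol when free energy (low modes after Grimme, at 298 K and 1 atm) takes the place of electronic energy. That puts the step at a 48.6 kcal/mol barrier, in free energy, above the isolated molecules.

One question remains: where does the count begin? Two partners offer two zeros: the molecules apart, or the two held together as a pair. The electronic barrier is 3.2 kcal/mol higher from the complex of the two partners than from the isolated molecules. The second figure for the step is a 39.2 kcal/mol barrier, in electronic energy, above the complex of the two partners. The matching free-energy figure is a 41.0 kcal/mol barrier, in free energy, above the partners' complex. The potential mimics ωB97M-V in def2-TZVPD.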